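The bonds to be made and broken can be read from the labels of the reaction `C[N:7](C)[CH2:9][CH:6](C)[OH:1]>>C[N:7](C)[CH:6](C)[CH2:9][OH:1]`. In this step, as in every member of its class, a carbon-nitrogen bond forms, a carbon-oxygen bond forms, a carbon-nitrogen bond breaks and a carbon-oxygen bond breaks; the members are steps that start from one molecule, all from two public data sets and recomputed here. Of a structure only the changing bonds, and which of them have an atom in common, decide on membership; 9 non-hydrogen atoms is the largest member's size. C6-N7 forms, C9-O1 forms, C6-O1 breaks and C9-N7 breaks. The reactant is an amino alcohol built on a chain of three carbons: a methyl carbon, C6 and C9. C6 is a secondary alcohol carbon: it bears the hydroxyl oxygen O1, a methyl group and one hydrogen, and it is bonded to C9. With four different substituents C6 is a stereocentre, and the drawing specifies no configuration there. C9 is a methylene carbon that bears two hydrogens and links C6 to N7. N7 is a tertiary amine nitrogen: two methyl groups and C9 are its three substituents. Neither N7 nor O1 carries a formal charge. The four reacting atoms are two carbons, one nitrogen and one oxygen, and at the saddle point they form a ring of four atoms, in the sequence C6, N7, C9, O1. The product is an isomer of the reactant, again an amino alcohol: C6 now bears the dimethylamino nitrogen N7, and C9 bears the hydroxyl oxygen O1 as the carbon of a primary alcohol. In this class one molecule passes through the saddle point; its barriers here are measured from the minimum at the reactant end of the path, at B3LYP-D3(BJ)/def2-SVP, on that level's own geometries and harmonic frequencies, the gas ideal at 1 atm, 298.15 K. To reach a free energy of activation the electronic barrier is corrected for zero-point energy, for thermal enthalpy and, through minus the temperature times its change, for entropy. This step's barrier is 90.6 kcal/mol in electronic energy and 87.1 kcal/mol in free energy: a correction of -3.5 kcal/mol. -0.2 kcal/mol is the entropy term by itself: translation and nearly all rotation of the single molecule carry through to the saddle point unchanged. 104 steps of the class are counted: their median correction is -4.1 kcal/mol, and four of five run from -5.5 kcal/mol to -2.4 kcal/mol; this step's correction lies inside that range. The rule to carry over: electronic barrier less 4.1 kcal/mol gives the barrier in free energy, within 1.7 kcal/mol for at least four in five counted steps. For this step the median correction gives 86.5 kcal/mol, the computed barrier 87.1 kcal/mol: a gap of 0.6 kcal/mol, inside the margin.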